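`N#CC[N:3]=[N+:2]=[N-:4].CCOC(=O)C[C:5]#[CH:6]`

Notes for later, azide plus alkyne. N3 carries a cyanomethyl group, N2 is the central nitrogen and N4 is the bare terminal one. On the other partner, C6 bears only a hydrogen, and C5 bears a methylene that leads on to an ethyl ester group. The step as drawn: `N#CC[N:3]=[N+:2]=[N-:4].CCOC(=O)C[C:5]#[CH:6]>>CCOC(=O)C[c:5]1[n:4][n:2][n:3](CC#N)[cH:6]1`. Two bonds form: N3-C6 and N4-C5. The ring in the drawn product has five atoms. The step drawn here, read from left to right, is a 1,3-dipolar cycloaddition of an azide to an alkyne.

What would one say from the drawing alone? The forecaster reasoned that the cyanomethyl group would pull weakly through its one saturated carbon and trim the barrier a little. The forecaster judged that the ester-bearing methylene would hardly touch the electronics of the triple bond. The forecaster expected a barrier near the middle of the range for uncatalysed additions of this class. The forecaster also expected a strongly negative reaction energy. The forecaster reasoned that two pi bonds would be traded for two new sigma bonds and that the ring would gain stabilisation.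

Now for the height of the pass. For everything below, energies are given in electronic energy at ωB97M-V/def2-TZVP//B3LYP-D3(BJ)/def2-SVP in the gas phase and a barrier is counted from the separated molecules, unless something else is named. The calculation finds a 19.0 kcal/mol barrier above the separated molecules, in electronic energy at ωB97M-V/def2-TZVP//B3LYP-D3(BJ)/def2-SVP in the gas phase. The blind forecast of 25.5 kcal/mol for the barrier in electronic energy above the separated molecules at ωB97M-V/def2-TZVP//B3LYP-D3(BJ)/def2-SVP in the gas phase proved 6.5 kcal/mol too high.

That is only one way of quoting the same saddle point, so I go through the kinds of energy in turn. Next up is a 19.7 kcal/mol barrier above the separated molecules, in electronic energy with zero-point energy at ωB97M-V/def2-TZVP//B3LYP-D3(BJ)/def2-SVP in the gas phase. The enthalpy of activation is the heat content of the saddle point minus that of the starting molecules, with zero-point and thermal motion included. That quantity comes out as a 19.4 kcal/mol barrier above the separated molecules, in enthalpy at ωB97M-V/def2-TZVP//B3LYP-D3(BJ)/def2-SVP in the gas phase. Free energy is the next kind, and there the count reaches a 30.9 kcal/mol barrier above the separated molecules, in free energy (harmonic, 1 atm) at ωB97M-V/def2-TZVP//B3LYP-D3(BJ)/def2-SVP in the gas phase. Treating the low modes after Grimme gives a 32.6 kcal/mol barrier above the separated molecules, in free energy (low modes after Grimme, 1 atm) at ωB97M-V/def2-TZVP//B3LYP-D3(BJ)/def2-SVP in the gas phase. Changing the standard state gives a 29.0 kcal/mol barrier above the separated molecules, in free energy (harmonic, 1 M) at ωB97M-V/def2-TZVP//B3LYP-D3(BJ)/def2-SVP in the gas phase. With both changes in place the entry is a 30.7 kcal/mol barrier above the separated molecules, in free energy (low modes after Grimme, 1 M) at ωB97M-V/def2-TZVP//B3LYP-D3(BJ)/def2-SVP in the gas phase.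

Then the starting point. The other zero is the minimum at the reactant end of the path, where the two partners form a complex. From that minimum the path shows a 27.2 kcal/mol barrier above the complex of the two partners, in electronic energy at ωB97M-V/def2-TZVP//B3LYP-D3(BJ)/def2-SVP in the gas phase. The same zero gives a 26.3 kcal/mol barrier above the complex of the two partners, in free energy (harmonic, 1 atm) at ωB97M-V/def2-TZVP//B3LYP-D3(BJ)/def2-SVP in the gas phase. With the low modes treated after Grimme the entry is a 26.9 kcal/mol barrier above the complex of the two partners, in free energy (low modes after Grimme, 1 atm) at ωB97M-V/def2-TZVP//B3LYP-D3(BJ)/def2-SVP in the gas phase. Counted from the complex of the two partners the barrier in electronic energy at B3LYP-D3(BJ)/def2-SVP in the gas phase is 11.4 kcal/mol higher than counted from the separated molecules. One caution: in a basis of this size each partner borrows the other's basis functions once the two are close, which lowers the complex and the transition state by a few kcal/mol against the separated molecules (basis-set superposition).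

Last, where the step leads. The path ends with a reaction energy of -66.8 kcal/mol between the minima at the two ends of the path, in electronic energy at ωB97M-V/def2-TZVP//B3LYP-D3(BJ)/def2-SVP in the gas phase. Its companion is a reaction energy of -64.3 kcal/mol between the minima at the two ends of the path, in electronic energy at B3LYP-D3(BJ)/def2-SVP in the gas phase. The two sides give a reaction energy of -76.7 kcal/mol between the separate, relaxed molecules of the two sides, in electronic energy at ωB97M-V/def2-TZVP//B3LYP-D3(BJ)/def2-SVP in the gas phase. The blind forecast of -62.0 kcal/mol for the reaction energy in electronic energy between the separate, relaxed molecules of the two sides at ωB97M-V/def2-TZVP//B3LYP-D3(BJ)/def2-SVP in the gas phase proved 14.7 kcal/mol too high.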